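`Cl[C:8]#[N+:9][N-:5]c1ccccc1.C1COC([C:2]#[N:7])O1`

What changes in this ring closure when the propyl group on the nitrile carbon is replaced by a 1,3-dioxolan-2-yl group?

Let's start with the part that stays the same. Both reactions use one partner, `Cl[C:8]#[N+:9][N-:5]c1ccccc1`, with chlorine on C8, the chain C8, N9, N5, and a phenyl ring on N5. Both bring a nitrile whose carbon is C2 and whose nitrogen is N7. The reaction as drawn for one of them is `Cl[C:8]#[N+:9][N-:5]c1ccccc1.C1COC([C:2]#[N:7])O1>>Cl[c:8]1[n:9][n:5](-c2ccccc2)[c:2](C2OCCO2)[n:7]1`. Two bonds form, C8-N7 and N5-C2, and a ring of five atoms closes.

Now the one difference. The nitrile is `CCC[C:2]#[N:7]` in the propyl member and `[N:7]#[C:2]C1OCCO1` in the 1,3-dioxolan-2-yl member. The varied group stands directly on C2, an atom that gains a bond in this step. N7, its neighbour in the nitrile, takes the bond to C8. So there are three open questions. How high is each barrier? What happens to each new bond at the transition state? Where does each reaction end?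

Take the barrier to begin with. All the energies here carry one convention: the setting, unless another is named: electronic energy, ωB97M-V/def2-TZVP//B3LYP-D3(BJ)/def2-SVP, the gas phase, with a barrier measured from the separated molecules. In the calculation, going from the propyl member to the 1,3-dioxolan-2-yl member lowers the barrier in electronic energy above the separated molecules at ωB97M-V/def2-TZVP//B3LYP-D3(BJ)/def2-SVP in the gas phase by 2.3 kcal/mol, from 6.9 kcal/mol to 4.6 kcal/mol.

Now to the transition states, with a word on terms: by bond order is meant the Wiberg bond order in the IAO basis, by charge the IAO charge, at B3LYP-D3(BJ)/def2-SVP. The group sits on C2. The bond closing at that atom is N5-C2, and its length is the opening question. The optimised structures have it that N5-C2 at the transition state of the propyl member, 2.39 Å, is longer than that bond at the transition state of the 1,3-dioxolan-2-yl member, 2.30 Å. The partner bond, C8-N7, closes at the nitrile nitrogen. For this bond, C8-N7 at the transition state of the propyl member, 2.11 Å, is shorter than that bond at the transition state of the 1,3-dioxolan-2-yl member, 2.19 Å. Set the two bonds against each other inside one member: C8-N7 at the transition state of the propyl member, 2.11 Å, is shorter than N5-C2, 2.39 Å, and N5-C2 at the transition state of the 1,3-dioxolan-2-yl member, 2.30 Å, is longer than C8-N7, 2.19 Å.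

How far has each bond come in the dioxolane case? At the transition state of the 1,3-dioxolan-2-yl member, C8-N7 and N5-C2 are about equally far along. As for the place of the saddle point on the path, the transition state is early in both members.

The two atoms of the bond at C2 carry charges as well: the charge on N5 at the transition state of the propyl member, -0.23 e, is more negative than that at the transition state of the 1,3-dioxolan-2-yl member, -0.20 e, and the charge on C2 at the transition state of the 1,3-dioxolan-2-yl member, 0.10 e, is more negative than that at the transition state of the propyl member, 0.16 e. At the other new bond, the two members are about the same in the charge on C8 and the charge on N7, all at the transition state.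

Where does each reaction end? Computed for the closed rings, the reaction energy in electronic energy between the separate, relaxed molecules of the two sides at ωB97M-V/def2-TZVP//B3LYP-D3(BJ)/def2-SVP in the gas phase for the 1,3-dioxolan-2-yl member, -91.9 kcal/mol, is lower than that for the propyl member, -87.0 kcal/mol.

Does the N5-C2 distance at the transition state go along with the barrier in this pair?

In this pair the lower barrier in electronic energy above the separated molecules at ωB97M-V/def2-TZVP//B3LYP-D3(BJ)/def2-SVP in the gas phase goes with the shorter N5-C2 distance at the transition state.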